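Start with what hangs on the reacting atoms of `CCC(=O)[C@H:8]([CH:6]=[CH2:1])[O:7][C:5](OC)=[CH2:4]`. C8 carries a propanoyl ketone, the vinyl group C6-C1 and the ether oxygen O7. O7 leads on to C5, which bears a methoxy group and the methylene end C4. In the step, C4-C1 forms and O7-C8 breaks. C5-O7 rises to a double bond and C4-C5 drops to a single bond, which leaves a methyl ester. C8-C6 rises to a double bond and C6-C1 drops to a single bond, which puts the alkene next to the ketone in `CCC(=O)/C=C/CCC(=O)OC`. At the transition state the reacting atoms form a ring of six atoms, in a boat shape.

The forecaster reasoned that the methoxy group on C5 would feed electron density into the growing carbonyl and ease the climb. It thought the ketone on C8 would steady the negative character on the allyl part, so that the two groups should help each other. The forecaster expected the boat shape to cost extra energy through eclipsing between the two parts of the ring. For the reaction energy, the forecaster argued that trading a weak carbon-oxygen single bond for an ester carbonyl should release a good deal of energy, and that the alkene next to the ketone would add to it.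

Now the energies, with one convention: the level is ωB97M-V/def2-TZVP//B3LYP-D3(BJ)/def2-SVP in the gas phase and the energies are given in electronic energy, unless something else is named; a barrier is counted from the reactant at its lowest located minimum. For the saddle point the calculation finds a 26.0 kcal/mol barrier in electronic energy above the reactant at its lowest located minimum at ωB97M-V/def2-TZVP//B3LYP-D3(BJ)/def2-SVP in the gas phase. On the height of the climb, the blind forecast of 32.0 kcal/mol for the barrier in electronic energy above the reactant at its lowest located minimum at ωB97M-V/def2-TZVP//B3LYP-D3(BJ)/def2-SVP in the gas phase came out 6.0 kcal/mol too high. The blind forecast of -24.0 kcal/mol for the reaction energy in electronic energy between the separate, relaxed molecules of the two sides at ωB97M-V/def2-TZVP//B3LYP-D3(BJ)/def2-SVP in the gas phase came out 14.2 kcal/mol too high.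

The same saddle point can be quoted in other kinds of energy. With vibrations included, going from electronic energy to electronic energy with zero-point energy at B3LYP-D3(BJ)/def2-SVP in the gas phase lowers the barrier, counted from the reactant at its lowest located minimum, by 1.3 kcal/mol. Next, going from electronic energy to enthalpy at B3LYP-D3(BJ)/def2-SVP in the gas phase lowers the barrier, counted from the reactant at its lowest located minimum, by 1.5 kcal/mol. The free energy of activation is the gap in free energy between the transition state and the starting point, the quantity that enters a rate estimate. Here it comes out as a 25.7 kcal/mol barrier in free energy (harmonic, 1 atm) above the reactant at its lowest located minimum at ωB97M-V/def2-TZVP//B3LYP-D3(BJ)/def2-SVP in the gas phase. Treating the soft vibrations differently yields a 25.1 kcal/mol barrier in free energy (low modes after Grimme, 1 atm) above the reactant at its lowest located minimum at ωB97M-V/def2-TZVP//B3LYP-D3(BJ)/def2-SVP in the gas phase. With the other standard state the molecule has a 25.1 kcal/mol barrier in free energy (low modes after Grimme, 1 M) above the reactant at its lowest located minimum at ωB97M-V/def2-TZVP//B3LYP-D3(BJ)/def2-SVP in the gas phase.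

There is also the question of where the count begins. Following the path back from the saddle point ends in a minimum of its own, and from there the computed value is an 18.2 kcal/mol barrier in electronic energy above the minimum at the reactant end of the path at ωB97M-V/def2-TZVP//B3LYP-D3(BJ)/def2-SVP in the gas phase.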